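The diene `C[C:1]1=[CH:5][CH:3]=[CH:7]C1` carries a methyl group on C1, one end of its diene unit. The other end, C7, carries a hydrogen. C1 and C7 are both joined to the ring methylene, and C5 and C3 complete a five-membered ring between them. In the carbonyl partner `FC(F)[CH:2]=[O:9]`, C2 carries a hydrogen and a difluoromethyl group, and O9 is bonded to C2 alone. Either end of the diene unit can bond to either end of the carbonyl group, and this gives two pairings.

On the ortho paths, C1-C2 and C7-O9 form, as drawn for the exo ortho path in `C[C:1]1=[CH:5][CH:3]=[CH:7]C1.FC(F)[CH:2]=[O:9]>>C[C@:1]12C[C@H:7]([CH:3]=[CH:5]1)[O:9][C@H:2]2C(F)F`. On the meta paths, C7-C2 and C1-O9 form, as drawn for the endo meta path in `C[C:1]1=[CH:5][CH:3]=[CH:7]C1.FC(F)[CH:2]=[O:9]>>C[C@:1]12C[C@H:7]([CH:3]=[CH:5]1)[C@H:2](C(F)F)[O:9]2`. In both pairings C2-O9 drops to a single bond, C1-C5 and C3-C7 drop to single bonds, and C3-C5 rises to a double bond. At the transition state the reacting atoms form a ring of six atoms. Each pairing comes in an exo and an endo form, named for the difluoromethyl group, and the four products are `C[C@@]12C=C[C@@H](C1)O[C@H]2C(F)F` for exo ortho, `C[C@@]12C=C[C@@H](C1)[C@H](C(F)F)O2` for endo meta, `C[C@@]12C=C[C@@H](C1)O[C@@H]2C(F)F` for endo ortho and `C[C@]12C=C[C@H](C1)[C@H](C(F)F)O2` for exo meta.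

A forecast made from the structures alone would start from the pairing. The forecaster reasoned that the methyl group on C1 would push the largest coefficient of the occupied frontier orbital of the diene onto C7. The forecaster reasoned that the difluoromethyl group would make C2 strongly electrophilic, and that C2 would carry the large coefficient of the empty orbital. The forecaster expected that C7 bonding to C2 would be the best orbital match. Both ortho barriers should then sit above both meta barriers. The forecaster reasoned that the difluoromethyl group would gain little from the endo arrangement, and it expected that exo would lie below endo within each pairing. The forecaster expected that the endo ortho path would have the highest barrier of the four.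

Unless something else is named, an energy here is an electronic energy at ωB97M-V/def2-TZVP on geometries from B3LYP-D3(BJ)/def2-SVP in the gas phase and a barrier is counted from the separated molecules. The blind forecast that the barriers would rise in the order the exo meta path, the endo meta path, the exo ortho path and the endo ortho path does not hold: in rising order of the barrier in electronic energy above the separated molecules at ωB97M-V/def2-TZVP//B3LYP-D3(BJ)/def2-SVP in the gas phase: the endo meta path, 9.4 kcal/mol; the exo meta path, 11.3 kcal/mol; the endo ortho path, 12.8 kcal/mol; the exo ortho path, 16.2 kcal/mol.

The four transition states come next. Charges are IAO charges and bond orders are Wiberg bond orders in the IAO basis, at B3LYP-D3(BJ)/def2-SVP. For the exo ortho path, C1-C2 stands at 51% of its change in bond order at the transition state of the exo ortho path, and C7-O9 stands at 36% of its change in bond order. The endo meta path pairs its atoms the other way: C7-C2 stands at 53% of its change in bond order at the transition state of the endo meta path, and C1-O9 stands at 29% of its change in bond order. At the transition state of the endo meta path, C1-O9 is less advanced than C7-C2. The endo ortho path returns to the ortho bonds: C1-C2 stands at 51% of its change in bond order at the transition state of the endo ortho path, and C7-O9 stands at 36% of its change in bond order. On the exo meta path, C7-C2 stands at 52% of its change in bond order at the transition state of the exo meta path, and C1-O9 stands at 29% of its change in bond order. C7-C2 is further along than C1-O9 at the transition state of the exo meta path. The transition state is central in all four paths.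

Turning to the two meta paths, the barrier in electronic energy above the separated molecules at ωB97M-V/def2-TZVP//B3LYP-D3(BJ)/def2-SVP in the gas phase of the endo meta path lies 1.9 kcal/mol below that of the exo meta path. The endo meta path is favoured over the exo meta path, of the paths computed. Across the two pairings, the barrier in electronic energy above the separated molecules at ωB97M-V/def2-TZVP//B3LYP-D3(BJ)/def2-SVP in the gas phase of the endo ortho path lies 3.4 kcal/mol above that of the endo meta path. The remaining ortho path enters in the same way: the barrier in electronic energy above the separated molecules at ωB97M-V/def2-TZVP//B3LYP-D3(BJ)/def2-SVP in the gas phase of the exo ortho path lies 6.8 kcal/mol above that of the endo meta path.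

Now the products. In rising order of the reaction energy in electronic energy between the separate, relaxed molecules of the two sides at ωB97M-V/def2-TZVP//B3LYP-D3(BJ)/def2-SVP in the gas phase: the endo meta path, -21.2 kcal/mol, and the exo meta path, -20.8 kcal/mol, about the same; the endo ortho path, -18.6 kcal/mol, and the exo ortho path, -18.1 kcal/mol, about the same. Does the reaction energy go along with the barrier here? Among the four paths, in every pair that differs in both, the lower barrier in electronic energy above the separated molecules at ωB97M-V/def2-TZVP//B3LYP-D3(BJ)/def2-SVP in the gas phase goes with the lower reaction energy between the separate, relaxed molecules of the two sides; in two further pairs the barrier differs though the reaction energy does not.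

Now the charges at the transition states. The calculation places a charge of -0.47 e on O9 at the transition state of the exo ortho path and a charge of -0.49 e on O9 at the transition state of the endo meta path. Beside these stand a charge of -0.46 e on O9 at the transition state of the endo ortho path and a charge of -0.50 e on O9 at the transition state of the exo meta path. Does the charge on O9 go along with the barrier here? Among the four paths, in every pair that differs in both, the lower barrier in electronic energy above the separated molecules at ωB97M-V/def2-TZVP//B3LYP-D3(BJ)/def2-SVP in the gas phase goes with the more negative charge on O9 at the transition state; in three further pairs the barrier differs though that charge does not.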